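The question: how high is the barrier of the step `C[C:5]#[N+:7][S-:9].C[C:3](C)=[CH:8]CC#N>>C[C:5]1=[N:7][S:9][C@H:8](CC#N)[C:3]1(C)C`, and what does its transition state look like?

On seeing the structures the forecaster thought that the nitrile sulfide would be a high-energy dipole. The step drawn here, read from left to right, is a 1,3-dipolar cycloaddition of a nitrile sulfide to an alkene. Partner A is `C[C:5]#[N+:7][S-:9]`, which bears C5, N7 and S9, and partner B is `C[C:3](C)=[CH:8]CC#N`, which bears C3 and C8. C5 and S9 are the two ends of the dipole, and C3 and C8 are the two carbons of the alkene. C3 carries two methyl groups, and C8 carries a hydrogen and the cyanomethyl group. C5-C3 and S9-C8 are the two bonds that form. C3-C8 drops to a single bond. C5-N7 is drawn as a triple bond in partner A and as a double bond in the product. The product `CC1=NS[C@H](CC#N)C1(C)C` holds a five-membered ring.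

The forecaster reasoned that the two methyl groups on C3 would make partner B a better donor. It expected the same methyl groups to stand in the way of C5. The forecaster concluded that the barrier should stay clear of the very low range. The forecaster reasoned that forming two strong bonds from such a dipole would release a great deal of energy, and that the transition state should sit early with both forming bonds still long. It reasoned that a sulfur-carbon bond would be intrinsically longer than a carbon-carbon bond, and it expected S9-C8 to stand noticeably longer than C5-C3 at the transition state.

In the calculation, the path runs in one stage. The geometry of the saddle point comes next. The optimised structure has C5-C3 at 2.25 Å at the transition state, on the way to C5-C3 at 1.54 Å at the product end of the path. The blind forecast of 2.30 Å for C5-C3 at the transition state came out 0.05 Å too long, which counts as a hit. Across the other new bond the same structure has S9-C8 at 2.69 Å, with S9-C8 at 1.85 Å at the product end of the path still to come. The blind forecast of 2.55 Å for S9-C8 at the transition state came out 0.14 Å too short, which counts as a hit.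

How far have the bonds come? Charges are IAO charges and bond orders are Wiberg bond orders in the IAO basis, at B3LYP-D3(BJ)/def2-SVP. The two multiple bonds of the partners show a bond order of 2.17 for C5-N7 at the transition state and a bond order of 1.55 for C3-C8. The bond order of C5-C3 at the transition state, 0.29, and that of S9-C8, 0.27, are about the same. On average the two forming bonds stand at 29% of their change in bond order at the transition state. The blind forecast that the transition state would be early holds: the transition state is early.

The sulfur end of partner A has a charge of -0.13 e on S9 at the reactant end of the path, set against a charge of 0.01 e on S9 at the transition state. For the frontier orbitals of the two partners, the gap from the HOMO of partner B to the LUMO of partner A at B3LYP-D3(BJ)/def2-SVP, 6.9 eV, is larger than the gap from the HOMO of partner A to the LUMO of partner B at B3LYP-D3(BJ)/def2-SVP, 5.6 eV.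

The energies of the step come last. Energies are given in electronic energy at ωB97M-V/def2-TZVP//B3LYP-D3(BJ)/def2-SVP in the gas phase, unless something else is named, and a barrier is counted from the separated molecules. As for reshaping the two partners, the electronic distortion energy of partner B at B3LYP-D3(BJ)/def2-SVP in the gas phase, 9.0 kcal/mol, is smaller than that of partner A, 16.8 kcal/mol. Set against this distortion stands an electronic interaction energy of -18.5 kcal/mol between the two distorted partners at the transition state at B3LYP-D3(BJ)/def2-SVP in the gas phase. Between the two ends of the step lies a -49.2 kcal/mol reaction energy in electronic energy between the separate, relaxed molecules of the two sides at ωB97M-V/def2-TZVP//B3LYP-D3(BJ)/def2-SVP in the gas phase. The climb to the saddle point comes out as a 7.2 kcal/mol barrier in electronic energy above the separated molecules at B3LYP-D3(BJ)/def2-SVP in the gas phase. A second reckoning of that climb gives a 12.2 kcal/mol barrier in electronic energy above the separated molecules at ωB97M-V/def2-TZVP//B3LYP-D3(BJ)/def2-SVP in the gas phase. The blind forecast of 16.0 kcal/mol for the barrier in electronic energy above the separated molecules at ωB97M-V/def2-TZVP//B3LYP-D3(BJ)/def2-SVP in the gas phase came out 3.8 kcal/mol too high.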